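`C[N:6]([C:8]#N)[CH2:1][N:4](C)C`

The bonds to make and break lie between N4 and C8, N6 and C8, C1 and N4: find them in `C[N:6]([C:8]#N)[CH2:1][N:4](C)C>>C[N:6]=[CH2:1].C[N:4](C)[C:8]#N`. Sorted by what happens to the bonds, this step stands with steps that start from one molecule, from a public data set, recomputed at one level, in which likewise a carbon-nitrogen bond forms, two carbon-nitrogen bonds break and a carbon-nitrogen single bond becomes a double bond. For the class it counts which bonds change and which of them share an atom, nothing else in the molecule; no member has more than 10 non-hydrogen atoms.

What do you start from? One open-chain molecule, `C[N:6]([C:8]#N)[CH2:1][N:4](C)C`. Its methylene carbon C1 stands between two nitrogen atoms, N6 and N4. N6 carries a methyl group and the cyano group, attached through its carbon C8. C8 is also triply bonded to its own nitrogen, which carries no label. N4 carries two methyl groups. Both of these nitrogens have three single bonds as drawn, and no atom has a formal charge. Which bond has to be made? N4-C8 forms. Which bonds have to go? N6-C8 breaks, and C1-N4 breaks. And the bond between C1 and N6? C1-N6 rises to a double bond. You end with two molecules: `[CH2:1]=[N:6]C`, with that double bond as its new feature, and `C[N:4](C)[C:8]#N`, where the cyano group now stands on N4. What do the reacting atoms make at the saddle point? N4, C1, N6 and C8 make up a ring of four atoms there.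

The two barriers are taken from the minimum at the reactant end of the path; one level serves throughout, B3LYP-D3(BJ)/def2-SVP in the gas phase, for geometries and harmonic frequencies too; in this class one molecule passes through the saddle point. The energy that vibrations keep at absolute zero, the zero-point energy, differs between starting point and saddle point: that difference is added to the electronic barrier. With zero-point energy the barrier of this step reads 63.9 kcal/mol, in electronic energy 66.5 kcal/mol: they differ by the correction, -2.6 kcal/mol. Among 156 steps of this class the correction runs from -3.6 kcal/mol to -1.6 kcal/mol in four cases of five, with -2.5 kcal/mol as its median; the step told here lies inside that range. On a further step of the class take 2.5 kcal/mol off the electronic barrier and keep a margin of 1.1 kcal/mol: that held in at least four of five counted steps. Applied here the rule yields 64.0 kcal/mol, the calculation 63.9 kcal/mol; that leaves 0.1 kcal/mol, which is inside the margin.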